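`CO[C:7]1=[C:2](C2CCC2)[CH2:5][S:3](=O)(=O)[CH2:6]1>>CO[C:7]([C:2](C1CCC1)=[CH2:5])=[CH2:6].O=[S:3]=O`

`CO[C:7]1=[C:2](F)[CH2:5][S:3](=O)(=O)[CH2:6]1>>CO[C:7]([C:2](F)=[CH2:5])=[CH2:6].O=[S:3]=O`

Read from left to right, both reactions drawn here are of one class: each is a cheletropic loss of sulfur dioxide from a 3-sulfolene to a diene.

Both the cyclobutyl member and the fluoro member start from a five-membered ring of four carbon atoms and one sulfur atom, S3, which carries two oxo oxygens. Going round the ring from S3, the atoms are the methylene carbon C5, the alkene carbons C2 and C7, and the methylene carbon C6, which is bonded back to S3. C7 bears a methoxy group in both members. In both reactions C5-S3 and C6-S3 break in the same step. No bond forms between atoms that were apart. C5-C2 rises to a double bond, C7-C6 rises to a double bond, and C2-C7 drops to a single bond. The one group that is changed stands on C2: the cyclobutyl member has a four-membered carbon ring joined there through one of its ring carbons, and the fluoro member has a fluorine atom. C2 holds no bond to S3; it lies next to C5, an atom that loses its bond to sulfur. The products are sulfur dioxide, which leaves with S3 and its two oxygens, and an open-chain diene whose carbon chain runs C5, C2, C7, C6, with the methoxy group on C7 and the changed group on C2.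

Two barriers that lie 1.0 kcal/mol or less apart count as too close to call; the geometries come from B3LYP-D3(BJ)/def2-SVP for both kinds of energy, the harmonic frequencies from the same level; the level and the medium stay the same throughout: B3LYP-D3(BJ)/def2-SVP, in the gas phase; either member's barrier starts from the reactant at its lowest located minimum; for the free energies every molecule counts as an ideal gas at 1 atm and 298.15 K. In electronic energy the barrier is 17.6 kcal/mol for the cyclobutyl member and 19.5 kcal/mol for the fluoro member; between the two lies a gap of 1.9 kcal/mol, the cyclobutyl member being the lower. For the cyclobutyl member the barrier in free energy is 16.3 kcal/mol, for the fluoro member it is 17.2 kcal/mol; at 0.9 kcal/mol apart the two are too close to call. The cyclobutyl member's barrier moves by -1.3 kcal/mol from electronic energy to free energy, the fluoro member's by -2.3 kcal/mol; with its sign, as the fluoro member's barrier less the cyclobutyl member's, the gap reads +1.9 kcal/mol and then +0.9 kcal/mol: a move of 1.0 kcal/mol. Over 397 counted pairs, made of 293 reactions of this class, the median size of a barrier's move is 2.5 kcal/mol, that of a gap's move 0.4 kcal/mol; 1.2 kcal/mol or less holds for eight of ten gaps; among the 225 pairs with a called gap in electronic energy the order is the same in free energy for 179, the other way round for none and too close to call for 46; the count holds this pair too. As for a further pair of this class, what the gap is in electronic energy serves as the estimate in free energy, and 1.2 kcal/mol is what eight of ten keep within; against a gap's 0.4 kcal/mol, a barrier's own median move is 2.5 kcal/mol: twice as much or more; these numbers are on the change of the kind of energy alone, not on how true the harmonic treatment is. This pair's own move of the gap, 1.0 kcal/mol, lies within the 1.2 kcal/mol of eight in ten; the order of the two is called in electronic energy and too close to call in free energy.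

How often such an estimate holds was counted on some computed cases of the class; for further cases it may hold less often.

Outside that comparison, on the same geometries, the more reliable ωB97M-V/def2-TZVP gives electronic barriers of 31.7 kcal/mol for the cyclobutyl member and 32.4 kcal/mol for the fluoro member. By those values the two barriers are too close to rank.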